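How much of the new bond is there at the transition state of this step? Here it is, as drawn: `CO[C:1](=[O:6])[N-:5][N+:2]#[C:9]c1cc(F)cc(F)c1>>CO[c:1]1[o:6][c:9](-c2cc(F)cc(F)c2)[n:2][n:5]1`. The step drawn here, read from left to right, is a ring closure of an N-acyl nitrile imine to a 1,3,4-oxadiazole. The ring closes through the carbonyl oxygen of the alkoxycarbonyl group on nitrogen, not through that group's alkoxy oxygen.

Now read the left-hand structure with me. N5 bears the formal negative charge and N2 the formal positive one. C9 is triple-bonded to N2 and carries a phenyl ring with two fluorines. C1 carries the methoxy group, and it is double-bonded to O6. The right-hand structure holds a five-membered ring.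

What has to change? One bond forms, C9-O6, and it closes the ring. C1-O6 drops to a single bond, and N5-C1 rises to a double bond. C9-N2 is drawn triple on the left and double in the ring. So ask yourself: how long is the forming bond at the saddle point, and how have its neighbours moved by then?

The optimised structure shows C9-O6 measuring 2.18 Å at the transition state, beside C9-O6 measuring 1.38 Å at the product end of the path. By bond order is meant the Wiberg bond order in the IAO basis, by charge the IAO charge, at B3LYP-D3(BJ)/def2-SVP. Around the ring you find C9-O6 with a bond order of 0.25 at the transition state, C1-O6 with a bond order of 1.53 and N5-C1 with a bond order of 1.20. Next to these stands C9-N2 with a bond order of 2.14. C9-O6 stands at 22% of its change in bond order. Where does that place the saddle point on the path? This is an early transition state, and along the path the bonds change in one stage.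

What about the two atoms that meet? You find a charge of 0.09 e on C9 at the reactant end of the path, against a charge of 0.20 e on C9 at the transition state. On the oxygen you find a charge of -0.51 e on O6 at the reactant end of the path, against a charge of -0.49 e on O6 at the transition state.

Now the energies. The setting, unless another is named: free energy (harmonic, 1 M), ωB97M-V/def2-TZVP//B3LYP-D3(BJ)/def2-SVP, the gas phase, with a barrier measured from the reactant at its lowest located minimum. How high is the climb? The calculation gives a 10.1 kcal/mol barrier in free energy (harmonic, 1 M) above the reactant at its lowest located minimum at ωB97M-V/def2-TZVP//B3LYP-D3(BJ)/def2-SVP in the gas phase. And where does the step end? It closes with a reaction energy that comes to -28.7 kcal/mol in free energy (harmonic, 1 M) between the reactant and the product, each at its lowest located minimum at ωB97M-V/def2-TZVP//B3LYP-D3(BJ)/def2-SVP in the gas phase.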